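Which groups sit at the reacting atoms? In `CC[C:1]#[N+:6][N-:8]C`, C1 carries an ethyl group and N8 a methyl group. N6 stands between them, with a formal positive charge on N6 and a formal negative charge on N8. In `N#C/[CH:5]=[CH:7]/C#N`, C5 and C7 each carry one hydrogen and one cyano group, and the two cyano groups are drawn trans across the C5-C7 double bond.

What stands on the other side? There is one molecule, `CC[C:1]1=[N:6][N:8](C)[C@H:7](C#N)[C@H:5]1C#N`, with a five-membered ring of C1, N6, N8, C7 and C5.

The step drawn here, read from left to right, is a 1,3-dipolar cycloaddition of a nitrile imine to an alkene.

Which bonds are new, and which are gone? Two bonds form: C1-C5 joins the carbon end of the first molecule to one alkene carbon, and N8-C7 joins its nitrogen end to the other. None of the drawn bonds breaks. The C1-N6 triple bond drops to a double bond, and C5-C7 drops to a single bond.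

What do the reacting atoms look like in the product? The formal charges are gone, and N8 is a neutral ring nitrogen bearing its methyl group. C5 and C7 are both drawn as stereocentres.

Only the level of the energy changes: the geometries are those of B3LYP-D3(BJ)/def2-SVP; reaction energies are differences between the separate, relaxed molecules of the two sides; electronic energies in the gas phase are used throughout. This step's reaction energy reads -60.7 kcal/mol at B3LYP-D3(BJ)/def2-SVP and -54.3 kcal/mol at B3LYP-D3(BJ)/def2-TZVP: the reaction energy shifts by +6.4 kcal/mol. Among the 323 steps counted for this class, the median shift is +6.8 kcal/mol and eight of ten fall between +5.8 kcal/mol and +9.1 kcal/mol; this step, one of those counted, lies inside that span. For a further step in this class, its reaction energy at B3LYP-D3(BJ)/def2-SVP plus 6.8 kcal/mol stands for the one at B3LYP-D3(BJ)/def2-TZVP; the margin is 2.3 kcal/mol (how far the span above reaches from its median); such a margin covers the move from one level to the other and says nothing of the error left at the second. This step by the rule: -60.7 kcal/mol plus 6.8 kcal/mol comes to -53.9 kcal/mol; the calculation at B3LYP-D3(BJ)/def2-TZVP has -54.3 kcal/mol, 0.4 kcal/mol away, inside the margin. B3LYP-D3(BJ)/def2-TZVP puts this step's reaction energy too high: on the same geometries ωB97M-V/def2-TZVP gives -68.4 kcal/mol.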